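Two bonds have to be made and one broken in `Cl[C:2]#[CH:5].Cl[B:9](Cl)[Cl:3]>>Cl/[C:2](=[CH:5]/[B:9](Cl)Cl)[Cl:3]`: C5-B9 forms, C2-Cl3 forms, and B9-Cl3 breaks. The step drawn here, read from left to right, is a haloboration of an alkyne, boron and the halogen adding to one side over four centres. The left side holds two molecules. One is chloroacetylene, an alkyne whose carbon C2 carries a chlorine atom and whose terminal carbon C5 carries a hydrogen atom. The other is boron trichloride, its boron atom B9 bonded to three chlorine atoms, one of them Cl3. The right side holds a single molecule, an alkene with C2 and C5 as its doubly bonded carbons. New on that side are C5-B9, which joins the terminal carbon to boron, and C2-Cl3, which joins the chlorine-bearing carbon to a second chlorine atom. B9-Cl3 is gone. The triple bond C5-C2 of the alkyne stands as a double bond in the product. C2 there carries two chlorine atoms, the one it had in the alkyne and Cl3, and C5 carries its hydrogen atom and B9. For both reaction energies the reactant side's energy is taken off the product side's: a difference between the separate, relaxed molecules of the two sides; the class is one in which two molecules become one; geometries, harmonic frequencies and energies are all computed at B3LYP-D3(BJ)/def2-SVP in the gas phase; 298.15 K, every species an ideal gas at 1 atm. The correction of this step is +11.9 kcal/mol: its reaction energy is -27.5 kcal/mol in electronic energy and -15.6 kcal/mol in free energy. The entropy term alone comes to +10.0 kcal/mol: the product is one molecule where two moved and turned freely, and that motion is now vibration; the rest of the correction, +1.9 kcal/mol, is zero-point energy and thermal enthalpy. Leaving the class aside and counting all 22,021 computed steps in which two molecules become one, none larger than 28 non-hydrogen atoms, the middle one of the corrections is +18.1 kcal/mol; four in five stay between +16.1 kcal/mol and +19.7 kcal/mol; a step of an unknown class can go by this: add 18.1 kcal/mol to its electronic reaction energy, give or take 2.0 kcal/mol. That count is mostly of cycloadditions, though, and a whole class of any kind can lie outside its margin, often at about 15 kcal/mol. +13.7 kcal/mol is the median correction of 62 counted steps of this one class; four in five of them lie from +12.6 kcal/mol to +14.6 kcal/mol; the step told here stands under that range. On a further step of the class the estimate of the reaction energy in free energy is its electronic reaction energy plus 13.7 kcal/mol, give or take 1.1 kcal/mol, as far as that range reaches from the median; such a margin covers the correction alone and says nothing of how accurate either reaction energy is. For this step the coarser estimate is -9.4 kcal/mol, the computed value -15.6 kcal/mol: 6.2 kcal/mol away, outside the coarser rule's margin of 2.0 kcal/mol. With the class known, -27.5 kcal/mol plus 13.7 kcal/mol comes to -13.8 kcal/mol, which leaves 1.8 kcal/mol to the computed -15.6 kcal/mol, outside the class's margin of 1.1 kcal/mol; here the class's rule comes nearer.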